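`CNC(=O)/[CH:5]=[CH:7]\[O:9][CH2:8][CH:4]=[CH2:2]`

Look at the bonds before you look at any energy. C5-C2 forms and O9-C8 breaks, and that is the whole exchange of single bonds in this step. The starting molecule is `CNC(=O)/[CH:5]=[CH:7]\[O:9][CH2:8][CH:4]=[CH2:2]`. You can read a chain of six reacting atoms off it: C5, C7, O9, C8, C4, C2. What happens to the bonds in between? C7-O9 rises to a double bond and C8-C4 rises to a double bond. C5-C7 drops to a single bond and C4-C2 drops to a single bond. The outcome is `CNC(=O)[C@@H:5]([CH2:2][CH:4]=[CH2:8])[CH:7]=[O:9]`, in which C7 and O9 make up an aldehyde group and C5 carries the allyl group beside the amide group. At the saddle point the reacting atoms form a ring of six atoms, and its shape is a chair, with the amide carbonyl group s-trans to the reacting C5-C7 double bond.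

The saddle point and the minima on both sides were optimised at B3LYP-D3(BJ)/def2-SVP, and each further level is a single point on those geometries. So here are the questions for you. How high is the barrier at the geometry's own level? What does each of the other levels give for it? And what is the share of the dispersion term?

You need a convention before any energy, and here it is: what follows is electronic energy at B3LYP-D3(BJ)/def2-SVP in the gas phase wherever nothing else is named, with each barrier counted from the reactant at its lowest located minimum.

Now the barriers, one level after another. In short, on the geometries optimised at B3LYP-D3(BJ)/def2-SVP, the saddle point's and those of the minima on both sides, the barrier in electronic energy above the reactant at its lowest located minimum in the gas phase comes to 22.8 kcal/mol at B3LYP-D3(BJ)/def2-SVP, 26.6 kcal/mol at B3LYP/6-31G(d), 27.9 kcal/mol at B3LYP/def2-SVP, 21.4 kcal/mol at B3LYP-D3(BJ)/6-31G(d), 25.4 kcal/mol at PBE0-D3(BJ)/def2-TZVP and 28.5 kcal/mol at ωB97X-D/6-311+G(d,p).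

And the reaction energies? At the geometry's own level you get a reaction energy in electronic energy between the separate, relaxed molecules of the two sides at B3LYP-D3(BJ)/def2-SVP in the gas phase that comes to -16.7 kcal/mol. With the dispersion term left out and the same basis set, there is a reaction energy in electronic energy between the separate, relaxed molecules of the two sides at B3LYP/def2-SVP//B3LYP-D3(BJ)/def2-SVP in the gas phase that comes to -14.3 kcal/mol. The last level in the row yields a reaction energy in electronic energy between the separate, relaxed molecules of the two sides at ωB97X-D/6-311+G(d,p)//B3LYP-D3(BJ)/def2-SVP in the gas phase that comes to -18.0 kcal/mol.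

Now set each barrier against that of the geometry's own level, keeping the order of levels. To begin, in electronic energy in the gas phase, the change from B3LYP-D3(BJ)/def2-SVP to B3LYP/6-31G(d)//B3LYP-D3(BJ)/def2-SVP raises the barrier, counted from the reactant at its lowest located minimum, by 3.8 kcal/mol. Next, in electronic energy in the gas phase, the change from B3LYP-D3(BJ)/def2-SVP to B3LYP-D3(BJ)/6-31G(d)//B3LYP-D3(BJ)/def2-SVP lowers the barrier, counted from the reactant at its lowest located minimum, by 1.4 kcal/mol. Then, in electronic energy in the gas phase, the change from B3LYP-D3(BJ)/def2-SVP to PBE0-D3(BJ)/def2-TZVP//B3LYP-D3(BJ)/def2-SVP raises the barrier, counted from the reactant at its lowest located minimum, by 2.7 kcal/mol. For the last level, in electronic energy in the gas phase, the change from B3LYP-D3(BJ)/def2-SVP to ωB97X-D/6-311+G(d,p)//B3LYP-D3(BJ)/def2-SVP raises the barrier, counted from the reactant at its lowest located minimum, by 5.7 kcal/mol. What does the dispersion term do by itself? Here at B3LYP-D3(BJ)/def2-SVP, in electronic energy, the D3(BJ) dispersion term lowers the barrier, counted from the reactant at its lowest located minimum, by 5.2 kcal/mol.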